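The reactant `C/[CH:4]=[CH:5]/[CH2:1][O:7]/[CH:8]=[CH:9]/c1cc(F)cc(F)c1` is an allyl vinyl ether with a substituent at each end of its reacting chain. C4 bears a methyl group and is doubly bonded to C5. C5 is bonded to the methylene carbon C1, which is joined to the ether oxygen O7. On the other side of O7, C8 is doubly bonded to C9, and C9 bears the difluorophenyl group. The two fluorines stand on the aryl ring, outside the chain C4, C5, C1, O7, C8, C9.

The step as drawn is `C/[CH:4]=[CH:5]/[CH2:1][O:7]/[CH:8]=[CH:9]/c1cc(F)cc(F)c1>>C[C@H:4]([CH:5]=[CH2:1])[C@@H:9](c1cc(F)cc(F)c1)[CH:8]=[O:7]`. C9-C4 forms and O7-C1 breaks. C8-O7 rises to a double bond and C1-C5 rises to a double bond, while C9-C8 drops to a single bond and C5-C4 drops to a single bond. In the product, C4 carries the methyl group and a vinyl group, and C9 carries the aryl group and an aldehyde group. Each of these two carbons has four different groups.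

Both paths make and break these bonds, and they go by the shape of the transition state. The reacting atoms form a ring of six atoms, lying roughly as in the boat form of cyclohexane on one path and as in its chair form on the other. The boat path ends in `[CH2:1]=[CH:5][C@@H:4](C)[C@H:9]([CH:8]=[O:7])c1cc(F)cc(F)c1` and the chair path in `[CH2:1]=[CH:5][C@H:4](C)[C@H:9]([CH:8]=[O:7])c1cc(F)cc(F)c1`. As drawn, these two products share the configuration at C9 and differ at C4.

From the structures alone, one would expect the shape of the ring to matter. The forecaster reasoned that the chair would stagger the six atoms cleanly and give the methyl and aryl groups pseudo-equatorial places. The boat was thought to eclipse the two halves of the array and to force an unfavourable approach between the two substituted termini. The forecaster assumed that conjugation of the aryl group would serve both geometries alike. The forecaster expected that the chair path would have the lower barrier, and it judged that the flexibility of the array and the aryl conjugation would reduce the margin somewhat.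

The level is ωB97M-V/def2-TZVP//B3LYP-D3(BJ)/def2-SVP in the gas phase, the energies are given in electronic energy and a barrier is counted from the reactant at its lowest located minimum, unless something else is named. On the order of the two paths, the blind forecast that the chair path would have the lower barrier holds: the barrier in electronic energy above the reactant at its lowest located minimum at ωB97M-V/def2-TZVP//B3LYP-D3(BJ)/def2-SVP in the gas phase on the chair path, 30.6 kcal/mol, is lower than that on the boat path, 33.9 kcal/mol. The blind forecast of 3.5 kcal/mol for the gap by which the chair path would lie below the other, both barriers taken in electronic energy above the reactant at its lowest located minimum at ωB97M-V/def2-TZVP//B3LYP-D3(BJ)/def2-SVP in the gas phase, came out 0.2 kcal/mol too large, which counts as a hit.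

Set side by side in the calculation, the barrier in electronic energy above the reactant at its lowest located minimum at ωB97M-V/def2-TZVP//B3LYP-D3(BJ)/def2-SVP in the gas phase of the chair path lies 3.3 kcal/mol below that of the boat path, and the chair path is favoured over the boat path, of the paths computed.

How far have the bonds come at the two saddle points? By bond order is meant the Wiberg bond order in the IAO basis, by charge the IAO charge, at B3LYP-D3(BJ)/def2-SVP. As for the place along the path, the transition state is central in both paths. Turning to the two drawn bonds, O7-C1 is further along than C9-C4 at the boat transition state, and O7-C1 is further along than C9-C4 at the chair transition state. The reacting atoms can then be compared path by path: the two paths are about the same in the share of its change in bond order that C9-C4 has made, the share of its change in bond order that O7-C1 has made, the charge on C9, the charge on O7, the charge on C1 and the charge on C4, all at the transition state.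

The two products can be set beside each other as well: the reaction energy in electronic energy between the reactant and the product, each at its lowest located minimum at ωB97M-V/def2-TZVP//B3LYP-D3(BJ)/def2-SVP in the gas phase on the boat path, -13.1 kcal/mol, and that on the chair path, -12.7 kcal/mol, are about the same.

One further pair of barriers comes from the method of the geometries: the barrier in electronic energy above the reactant at its lowest located minimum at B3LYP-D3(BJ)/def2-SVP in the gas phase on the chair path, 24.6 kcal/mol, is lower than that on the boat path, 27.1 kcal/mol.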